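The bonds that must be made and broken carry their labels in the reaction as drawn, `CC[C:8](C)=[C:2]=O.CC[C:5](C)=[C:1]=O>>CC[C@@:8]1(C)[C:2](=O)[C@@:5](C)(CC)[C:1]1=O`. C8-C1 forms and C2-C5 forms, while C8-C2 drops to a single bond and C5-C1 drops to a single bond. As drawn, from left to right, this step is a [2+2] cycloaddition of two ketenes to a cyclobutane-1,3-dione. The product holds a ring of four carbons, with its two carbonyl carbons at opposite corners and a methyl and an ethyl group on each of the other two ring carbons.

How high is the barrier to this? A sceptic stops at the word barrier, because one saddle point can be quoted as several numbers, all of them correct. What has to be known before any one of them can be read? Which kind of energy is meant, and how far does the figure move from one kind to the next?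

Unless something else is named, an energy here is an electronic energy at ωB97M-V/def2-TZVP on geometries from B3LYP-D3(BJ)/def2-SVP in the gas phase, and a barrier is counted from the separated molecules. On that footing, the saddle point of this step stands at a barrier of 18.7 kcal/mol in electronic energy above the separated molecules at ωB97M-V/def2-TZVP//B3LYP-D3(BJ)/def2-SVP in the gas phase.

What does zero-point motion do to that figure? The calculation now places the step at a barrier of 20.0 kcal/mol in electronic energy with zero-point energy above the separated molecules at ωB97M-V/def2-TZVP//B3LYP-D3(BJ)/def2-SVP in the gas phase. Going from electronic energy to electronic energy with zero-point energy at B3LYP-D3(BJ)/def2-SVP in the gas phase raises the barrier, counted from the separated molecules, by 1.3 kcal/mol.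

Enthalpy is the next thing to ask about. Here the step shows a barrier of 19.1 kcal/mol in enthalpy above the separated molecules at ωB97M-V/def2-TZVP//B3LYP-D3(BJ)/def2-SVP in the gas phase. Going from electronic energy to enthalpy at B3LYP-D3(BJ)/def2-SVP in the gas phase moves the barrier, counted from the separated molecules, by 0.4 kcal/mol, which counts as about the same.

What is the next kind of energy to ask about, and what does this step cost there? The calculation has a barrier of 34.1 kcal/mol in free energy (harmonic, 1 atm) above the separated molecules at ωB97M-V/def2-TZVP//B3LYP-D3(BJ)/def2-SVP in the gas phase. Going from electronic energy to free energy (harmonic, 1 atm) at B3LYP-D3(BJ)/def2-SVP in the gas phase raises the barrier, counted from the separated molecules, by 15.4 kcal/mol. The free energy of activation is the difference in free energy between the transition state and the reactants, and it is the quantity that enters the rate constant.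

How far does the treatment of the low modes move this number? The figure becomes a barrier of 34.4 kcal/mol in free energy (low modes after Grimme, 1 atm) above the separated molecules at ωB97M-V/def2-TZVP//B3LYP-D3(BJ)/def2-SVP in the gas phase.

One further choice has to be named, the standard state. Changing it brings a barrier of 32.2 kcal/mol in free energy (harmonic, 1 M) above the separated molecules at ωB97M-V/def2-TZVP//B3LYP-D3(BJ)/def2-SVP in the gas phase. With the low modes treated as before, the step stands at a barrier of 32.5 kcal/mol in free energy (low modes after Grimme, 1 M) above the separated molecules at ωB97M-V/def2-TZVP//B3LYP-D3(BJ)/def2-SVP in the gas phase. Going from electronic energy to free energy (low modes after Grimme, 1 M) at B3LYP-D3(BJ)/def2-SVP in the gas phase raises the barrier, counted from the separated molecules, by 13.8 kcal/mol.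

What remains to be known is where the step leads. The path ends with a reaction energy in electronic energy between the minima at the two ends of the path at ωB97M-V/def2-TZVP//B3LYP-D3(BJ)/def2-SVP in the gas phase that comes to -29.8 kcal/mol. Beside it stands a reaction energy in electronic energy between the minima at the two ends of the path at B3LYP-D3(BJ)/def2-SVP in the gas phase that comes to -27.2 kcal/mol.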